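Look at what sits on the reacting atoms in `C1CC[CH:9]=[C:5]([CH:1]=[CH2:8])C1.[CH2:6]=[S:4]>>C1CC[C@@H:9]2[C:5](=[CH:1][CH2:8][S:4][CH2:6]2)C1`. As drawn, from left to right, this step is a hetero-Diels-Alder reaction of a diene with a thiocarbonyl compound. The diene `[CH2:8]=[CH:1][C:5]1=[CH:9]CCCC1` is a cyclohexene ring carrying a vinyl group. C9 and C5 are the two carbons of the ring's double bond. C9 bears one hydrogen and a methylene of the ring, while C5 bears no hydrogen and holds the vinyl group through C1. C1 bears one hydrogen, and C8 is the methylene end of the vinyl group. The partner `[CH2:6]=[S:4]` is thioformaldehyde: C6 is a methylene carbon, double-bonded to the sulfur S4, and S4 has no other substituent. The right side is one molecule, `[CH:1]1=[C:5]2CCCC[C@H:9]2[CH2:6][S:4][CH2:8]1`. It consists of two six-membered rings sharing one edge: one ring is all carbon, and the other holds one sulfur atom. Two new bonds appear, C9-C6 and C8-S4. C9-C5, C1-C8 and C6-S4 each drop to a single bond, and C5-C1 rises to a double bond. C9-C5 is the shared edge of the two rings. S4 now stands between C8 and C6 as a thioether sulfur, and C9 is a stereocentre bearing one hydrogen. All energies are electronic energies in the gas phase; a reaction energy is the difference between the separate, relaxed molecules of the two sides; the two levels differ in how the energy is computed, not in the structures: the geometries are those of B3LYP-D3(BJ)/def2-SVP. At M06-2X/def2-TZVP this step's reaction energy is -45.9 kcal/mol; at ωB97M-V/def2-TZVP it is -47.3 kcal/mol; the shift is -1.4 kcal/mol. Among the 160 steps counted for this class, the shift has a median of -2.8 kcal/mol, eight of ten from -4.3 kcal/mol to -1.4 kcal/mol; among those counted, this step lies at the upper end of that span. On a further step of the class, the reaction energy at ωB97M-V/def2-TZVP is estimated as the one at M06-2X/def2-TZVP less 2.8 kcal/mol, allowing 1.5 kcal/mol, that span's farthest reach from its median; the margin tells how well the one level can stand in for the other in this class, not how accurate either is; a margin of more than half the median (1.5 kcal/mol on 2.8 kcal/mol) leaves the sign of the shift settled in eight cases of ten and its size open between -4.3 kcal/mol and -1.4 kcal/mol: what carries over is which way, not how far. Applied to this step, the rule turns -45.9 kcal/mol into -48.7 kcal/mol (less 2.8 kcal/mol), against -47.3 kcal/mol at ωB97M-V/def2-TZVP; the two values lie 1.4 kcal/mol apart, inside the margin; taken over unchanged, the value at M06-2X/def2-TZVP would lie just as far, 1.4 kcal/mol, from the one at ωB97M-V/def2-TZVP.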